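What lay open to the forecaster were the drawn structures, the bonds that change, the level, the medium and the question put; what lay hidden was every number of the calculation. The reactant `[CH:2]1=[CH:4][C@@H:3](C2CC2)[N:8]=[N:1][CH2:5]1` is a six-membered ring. N1 and N8 are joined by a double bond, and C4 and C2 by another. C5 is a methylene end bonded to N1. C3 is bonded to N8 and carries a cyclopropyl group.

What happens to this ring? C3-N8 and C5-N1 break. Dinitrogen leaves, with N1-N8 now a triple bond, and the diene `[CH2:5]=[CH:2]/[CH:4]=[CH:3]/C1CC1` remains, with C3-C4 and C2-C5 as its double bonds and C4-C2 as the single bond between them.

How high should the barrier be? The forecaster reasoned that the barrier would be set mainly by the intrinsic cost of the cycloreversion. It thought that this cost would stay under that of carbocyclic retro-Diels–Alder steps because of the dinitrogen driving force.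

Where on the path should the transition state lie? The forecaster argued that the release of dinitrogen and the new conjugation of the diene would make the step strongly exergonic. It concluded that this pull should bring the transition state toward the reactant side, so that it would be early.

And the two breaking bonds? The forecaster reasoned that the azo group would already hold much of its final bonding character. It inferred that the transition state would be reached once both carbon-nitrogen bonds had lengthened. The cyclopropyl group on C3 was thought to stabilise partial positive character at that carbon. Hence C3-N8 should be somewhat longer than C5-N1 at the transition state.

Now the calculation, beginning with the energies. The level is ωB97M-V/def2-TZVP//B3LYP-D3(BJ)/def2-SVP in the gas phase and the energies are given in free energy (low modes after Grimme, 1 M), unless something else is named; a barrier is counted from the reactant at its lowest located minimum. For the step as a whole the calculation has a reaction energy in free energy (low modes after Grimme, 1 M) between the separate, relaxed molecules of the two sides at ωB97M-V/def2-TZVP//B3LYP-D3(BJ)/def2-SVP in the gas phase that comes to -51.4 kcal/mol. The climb comes out as a barrier in free energy (low modes after Grimme, 1 M) above the reactant at its lowest located minimum at ωB97M-V/def2-TZVP//B3LYP-D3(BJ)/def2-SVP in the gas phase that comes to 9.6 kcal/mol. The blind forecast of 28.0 kcal/mol for the barrier in free energy (low modes after Grimme, 1 M) above the reactant at its lowest located minimum at ωB97M-V/def2-TZVP//B3LYP-D3(BJ)/def2-SVP in the gas phase lies 18.4 kcal/mol over the calculated value.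

How far does C3-N8 stretch? The optimised structures have a C3-N8 distance of 1.52 Å at the reactant end of the path and a C3-N8 distance of 1.86 Å at the transition state. The forecast of 2.05 Å for C3-N8 is 0.19 Å longer than the calculated value.

And the bond at the methylene end? Here the path carries a C5-N1 distance of 1.51 Å at the reactant end of the path and a C5-N1 distance of 1.77 Å at the transition state. The forecast of 1.95 Å for C5-N1 is 0.18 Å longer than the calculated value.

What has become of the bonding at that point? Charges are IAO charges and bond orders are Wiberg bond orders in the IAO basis, at B3LYP-D3(BJ)/def2-SVP. The two breaking bonds appear as C3-N8 with a bond order of 0.56 at the transition state and C5-N1 with a bond order of 0.64. Along the carbon chain stand C3-C4 with a bond order of 1.25, C2-C5 with a bond order of 1.25 and C4-C2 with a bond order of 1.60. Between the nitrogens the calculation has N1-N8 with a bond order of 2.33.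

What do the two nitrogens carry? The calculation assigns a charge of -0.10 e on N1 at the reactant end of the path and a charge of -0.06 e on N1 at the transition state. The other nitrogen shows a charge of -0.10 e on N8 at the reactant end of the path and a charge of -0.08 e on N8 at the transition state.

What of the shape of the path and the place of the transition state on it? The path has a single stage, with a synchronicity of 0.91 at the transition state. C3-N8 stands at 39% of its change in bond order at the transition state, and C5-N1 stands at 33% of its change in bond order. On average the two breaking bonds stand at 36% of their change in bond order. The blind forecast that the transition state would be early holds: the transition state is early.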